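`Cl[C:2]#[N+:3][O-:4].CC[C:8](C(=O)OC)=[CH2:9]`

Start with the bonds: C2-C9 and O4-C8 have to be made in `Cl[C:2]#[N+:3][O-:4].CC[C:8](C(=O)OC)=[CH2:9]>>CC[C@@:8]1(C(=O)OC)[O:4][N:3]=[C:2](Cl)[CH2:9]1`, and no bond has to be broken outright. As drawn, from left to right, this step is a 1,3-dipolar cycloaddition of a nitrile oxide to an alkene.

The nitrile oxide is `[O-:4][N+:3]#[C:2]Cl`, a chain of chlorine, C2, N3 and O4. C2 carries the chlorine and a triple bond to N3. N3 carries the formal positive charge and O4 the formal negative charge, and N3 is the only neighbour of O4. The alkene is `[CH2:9]=[C:8](CC)C(=O)OC`, and its double bond joins C8 to C9. C9 is a plain methylene end with two hydrogens on it. C8 is the substituted end: it carries an ethyl group and a methyl ester group, attached through the carbonyl carbon of the ester, and it has no hydrogen. So the two ends of the alkene differ, and the drawing pairs them one way: the methylene carbon C9 bonds to C2, and the substituted carbon C8 bonds to O4. In the same step, C2-N3 drops to a double bond and C9-C8 drops to a single bond. At the saddle point the reacting atoms C2, N3, O4, C8 and C9 form a ring of five atoms, and the ester carbonyl group is s-cis to the reacting C8-C9 double bond.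

New in the product `CC[C@:8]1(C(=O)OC)[CH2:9][C:2](Cl)=[N:3][O:4]1` is a five-membered ring closed by C2-C9 and O4-C8, and the formal charges are gone. C2 now bears chlorine, N3 and C9, while C8 holds O4, C9, the ethyl group and the ester group, drawn with one defined configuration.

Gas phase, electronic energies, barriers from the complex of the two partners; the geometries come from B3LYP-D3(BJ)/def2-SVP. From the separated molecules this step's barrier at B3LYP-D3(BJ)/def2-SVP reads 1.0 kcal/mol; they first bind to a complex 7.1 kcal/mol below them, and from that complex the barriers here are counted. Keep basis-set superposition in mind: with a double-zeta basis, partners that sit close use each other's basis functions, so the complex and the saddle point both come out a few kcal/mol too low relative to the separated molecules. This step's barrier is 8.1 kcal/mol at B3LYP-D3(BJ)/def2-SVP and 8.4 kcal/mol at B3LYP-D3(BJ)/def2-TZVP: it moves by +0.3 kcal/mol. That move has a median of +0.7 kcal/mol in its class (1,474 steps computed alike) and runs from +0.1 kcal/mol to +1.2 kcal/mol in eight of ten: this step lies inside that span. For a next step of this class computed alike: add the class's median to the barrier at B3LYP-D3(BJ)/def2-SVP and allow for 0.6 kcal/mol: in eight of ten or more of these steps the sum lay that near the barrier at B3LYP-D3(BJ)/def2-TZVP. On this step itself 8.1 kcal/mol with the median added gives 8.8 kcal/mol, 0.4 kcal/mol from the 8.4 kcal/mol at B3LYP-D3(BJ)/def2-TZVP: within that allowance; without the median added the miss is 0.3 kcal/mol; this step is one of the 1,474 steps counted.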